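`CC(C)(C)[S@:3]([CH2:1][CH:7]=[CH2:2])=[O:5]`

Let me start with the ring. Five atoms carry the whole change: C1, C7, C2, O5 and S3. In the reactant `CC(C)(C)[S@:3]([CH2:1][CH:7]=[CH2:2])=[O:5]` four of the five links are already there. S3 holds C1, C1 holds C7, C7 holds C2, and S3 holds O5. The one gap lies between C2 and O5. The tert-butyl group hangs on S3 and stays outside the ring.

Now the product, `CC(C)(C)[S:3][O:5][CH2:2][CH:7]=[CH2:1]`. I go round the ring again. C2-O5 forms. C1-S3 breaks. C7-C1 rises to a double bond. C2-C7 drops to a single bond. S3-O5 drops to a single bond. The gap in the ring has moved to the other side of the allyl chain. Sulfur lets go of one end, and oxygen takes the other end. That is all the drawings tell me.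

What is open? I write it down as questions. Do C2-O5 and C1-S3 change in one motion, or one after the other? Where on the path does the top lie? How high is it?

I need conventions before I read anything. For the bonds, charges are IAO charges and bond orders are Wiberg bond orders in the IAO basis. For the energies, barriers are counted from the minimum at the reactant end of the path; unless something else is named they are given in electronic energy, in the gas phase, at B3LYP-D3(BJ)/def2-SVP.

I walk from the reactant end. My first stop is in the opening part of the stretch. There I watch two things: how long the link from sulfur to C1 has become, and how close oxygen stands to C2. The calculation gives that at 25% of the stretch of the path in which the bonds change the electronic energy at B3LYP-D3(BJ)/def2-SVP in the gas phase is 9.2 kcal/mol above the minimum at the reactant end of the path, with C2-O5 at 2.41 Å (bond order 0.14), C1-S3 at 2.23 Å (0.58).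

I keep those two distances in view and move on. The next thing I want is the top itself. Where does it come? According to the calculation, the transition state comes at 54% of the stretch of the path in which the bonds change. How high is it? For the path itself the calculation gives a barrier of 13.6 kcal/mol in electronic energy above the minimum at the reactant end of the path at B3LYP-D3(BJ)/def2-SVP in the gas phase. On the same geometries the calculation also gives a barrier of 25.4 kcal/mol in electronic energy above the minimum at the reactant end of the path at ωB97M-V/def2-TZVP//B3LYP-D3(BJ)/def2-SVP in the gas phase. I note both values side by side and go on.

Now the far side of the top. I look at the same two contacts again. Is there still a bond order worth naming between sulfur and its old carbon? What has oxygen built up at its new carbon? The calculation gives that at 75% of the stretch of the path in which the bonds change the electronic energy at B3LYP-D3(BJ)/def2-SVP in the gas phase is 9.3 kcal/mol above the minimum at the reactant end of the path, with C2-O5 at 1.73 Å (bond order 0.68), C1-S3 at 2.69 Å (0.16).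

One question is left, the one on sequence. I have two bond orders at each stop, but I want the answer from the whole path. For each bond I ask where its change reaches the midpoint. For the breaking bond, C1-S3 is half changed at 46% of the stretch of the path in which the bonds change. For the forming bond, C2-O5 is half changed at 62% of that stretch. And for the sequence as such, the calculation finds that along the path C2-O5 lags behind C1-S3.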